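The bonds to be made and broken in `C[C:3](C)([S@@+:6](c1ccoc1)[CH2-:4])[CH3:9]>>c1cc([S:6][CH3:4])co1.C[C:3](C)=[CH2:9]` are these: H9-C4 forms, H9-C9 breaks and C3-S6 breaks. The step drawn here, read from left to right, is an alpha',beta elimination of a free sulfonium ylide over five centres, the ylide carbon taking the beta hydrogen, giving an alkene and a sulfide. The reactant `[CH2-:4][S@+:6](c1ccoc1)[C:3](C)(C)[CH3:9]` has a positive charge at S6 and a negative charge at C4. S6 carries three carbons: C4, a methylene carbon with two hydrogens; C3, the central carbon of a tert-butyl group; and a carbon of a furan ring, a five-membered ring with one oxygen, joined at a position one atom removed from that oxygen. C3 bears three methyl groups, and C9 is one of them. H9 is one of the three hydrogens on C9. The chain of reacting atoms runs C4, S6, C3, C9, H9, and H9 crosses from C9 to C4. Two molecules come out. In the sulfide `[CH3:4][S:6]c1ccoc1`, S6 is neutral and bears the furan ring and C4, now a methyl carbon holding the former H9. In the alkene `[CH2:9]=[C:3](C)C`, C3-C9 rises to a double bond: C9 is a methylene end, and C3 bears two methyl groups. On geometries from B3LYP-D3(BJ)/def2-SVP throughout: electronic energies in the gas phase, with barriers from the reactant at its lowest located minimum. From B3LYP-D3(BJ)/def2-SVP to ωB97M-V/def2-TZVP this step's barrier goes from 8.9 kcal/mol to 18.8 kcal/mol: by +9.9 kcal/mol. The moves of 62 steps computed alike in its class have the median +9.0 kcal/mol; the middle eight tenths reach from +7.3 kcal/mol to +10.2 kcal/mol: this step lies inside that span. What carries over to a next step computed alike is the barrier at B3LYP-D3(BJ)/def2-SVP plus the class's median, with an allowance of 1.7 kcal/mol, as an estimate of the barrier at ωB97M-V/def2-TZVP: in eight of ten cases or more a counted step stayed within the allowance. The bare distance between this step's two barriers is 9.9 kcal/mol; the sum comes to 17.9 kcal/mol with the median, 0.9 kcal/mol away: within the allowance. This step belongs to the 62 steps counted.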